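A: Start with the drawing: `COC[C:4]1=[CH:6][CH:7]=[CH:3][C@H:2]1[B:8](C)C>>COC[C:4]1=[CH:2][C@H:3]([B:8](C)C)[CH:7]=[CH:6]1`. In the reactant the dimethylboryl group sits on C2, and C2 is bonded to C4, the ring carbon that carries the methoxymethyl group.

B: And on the right-hand side?

A: There boron sits on C3, and C3 has no bond to C4. So B8-C3 forms, B8-C2 breaks, C2-C4 and C7-C6 each rise to a double bond, and C3-C7 and C6-C4 each drop to a single bond.

A: As drawn, from left to right, this step is a [1,5]-sigmatropic shift of a boryl group around a cyclopentadiene ring.

B: What should the structures alone say about the climb?

A: The forecaster reasoned that the empty orbital on boron should ease the move from C2 to C3. The forecaster expected the ether oxygen to reach boron in the reactant and donate weakly into that orbital. The forecaster reasoned that breaking this contact would add to the barrier.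

B: And the balance between the two ends?

A: The forecaster reasoned that moving boron away from the side chain should relieve their contact and slightly favour the product. The forecaster expected the oxygen contact to be lost in the product. The forecaster judged that this loss would slightly outweigh the relief, so the step should be marginally uphill.

B: What footing do the energies have?

A: Unless something else is named, an energy here is an electronic energy at ωB97M-V/def2-TZVP on geometries from B3LYP-D3(BJ)/def2-SVP in the gas phase, and a barrier is counted from the reactant at its lowest located minimum.

B: How high is the saddle point, then?

A: The calculation finds a barrier in electronic energy above the reactant at its lowest located minimum at ωB97M-V/def2-TZVP//B3LYP-D3(BJ)/def2-SVP in the gas phase that comes to 5.2 kcal/mol. The blind forecast of 14.0 kcal/mol for the barrier in electronic energy above the reactant at its lowest located minimum at ωB97M-V/def2-TZVP//B3LYP-D3(BJ)/def2-SVP in the gas phase came out 8.8 kcal/mol too high.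

B: Take it kind by kind. Zero-point energy?

A: That version of the count comes out as a barrier in electronic energy with zero-point energy above the reactant at its lowest located minimum at ωB97M-V/def2-TZVP//B3LYP-D3(BJ)/def2-SVP in the gas phase that comes to 4.7 kcal/mol. Enthalpy brings a barrier in enthalpy above the reactant at its lowest located minimum at ωB97M-V/def2-TZVP//B3LYP-D3(BJ)/def2-SVP in the gas phase that comes to 4.3 kcal/mol.

B: Free energy?

A: The harmonic treatment has a barrier in free energy (harmonic, 1 atm) above the reactant at its lowest located minimum at ωB97M-V/def2-TZVP//B3LYP-D3(BJ)/def2-SVP in the gas phase that comes to 5.1 kcal/mol. Grimme's treatment of the low modes has a barrier in free energy (low modes after Grimme, 1 atm) above the reactant at its lowest located minimum at ωB97M-V/def2-TZVP//B3LYP-D3(BJ)/def2-SVP in the gas phase that comes to 5.0 kcal/mol.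

B: What does a standard state fix?

A: A standard state is the reference pressure or concentration at which a free energy is quoted, and for dissolved species it is a fixed concentration. The harmonic figure on the concentration scale is a barrier in free energy (harmonic, 1 M) above the reactant at its lowest located minimum at ωB97M-V/def2-TZVP//B3LYP-D3(BJ)/def2-SVP in the gas phase that comes to 5.1 kcal/mol. With Grimme's low modes the figure is a barrier in free energy (low modes after Grimme, 1 M) above the reactant at its lowest located minimum at ωB97M-V/def2-TZVP//B3LYP-D3(BJ)/def2-SVP in the gas phase that comes to 5.0 kcal/mol.

B: Where else can the count start?

A: The minimum at the reactant end of the path is a starting point of its own, and from it the calculation has a barrier in electronic energy above the minimum at the reactant end of the path at ωB97M-V/def2-TZVP//B3LYP-D3(BJ)/def2-SVP in the gas phase that comes to 3.9 kcal/mol.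

B: Where does the step lead?

A: The path shows a reaction energy of 1.5 kcal/mol in electronic energy between the minima at the two ends of the path at ωB97M-V/def2-TZVP//B3LYP-D3(BJ)/def2-SVP in the gas phase. The geometry level shows a reaction energy of 1.6 kcal/mol in electronic energy between the minima at the two ends of the path at B3LYP-D3(BJ)/def2-SVP in the gas phase. The two sides show a reaction energy of 2.2 kcal/mol in electronic energy between the separate, relaxed molecules of the two sides at ωB97M-V/def2-TZVP//B3LYP-D3(BJ)/def2-SVP in the gas phase. The blind forecast of 1.0 kcal/mol for the reaction energy in electronic energy between the separate, relaxed molecules of the two sides at ωB97M-V/def2-TZVP//B3LYP-D3(BJ)/def2-SVP in the gas phase came out 1.2 kcal/mol too low, which counts as a hit.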